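`CCC[C:9]([N-:4][N+:7]#[C:5]C)=[C:2](C)[CH3:8]`

The bonds to be made and broken are H8-C5 and H8-C8, on this drawing: `CCC[C:9]([N-:4][N+:7]#[C:5]C)=[C:2](C)[CH3:8]>>CCC/[C:9](=[N:4]/[N:7]=[CH:5]/C)[C:2](C)=[CH2:8]`. As drawn, from left to right, this step is a [1,6] shift of hydrogen from a methyl group, cis to the dipole on the far carbon of the vinyl group, to the nitrile carbon of an N-vinyl nitrile imine, giving an azine. This shift is one of two rival steps of this nitrile imine, and this calculation does not show it to beat the other, ring closure to a 4H-pyrazole.

On the left stands the nitrile imine, an open chain that is neutral overall and carries a charge pair: N7 bears the plus charge and N4 the minus charge. N7-C5 is drawn as a triple bond, and the nitrile carbon C5 bears a methyl group. The vinyl unit hangs on N4 through C9, which carries the propyl chain. Its far carbon, C2, carries two methyl groups, and C8 is one of them, the one that gives up H8.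

On the right stands the azine, an isomer of the reactant, drawn with no formal charges. H8-C8 is lost and H8-C5 is the new bond, so C5 now bears one hydrogen beside its methyl group. N7-C5 goes from triple to double. At the other end of the chain, C8 is left as a methylene end. C8-C2 rises to a double bond, and these two carbons, with the methyl group left on C2, now make up an isopropenyl group on C9. C2-C9 drops to a single bond. C9-N4 rises to a double bond, the second carbon-nitrogen double bond of the azine.

The two reaction energies told here are taken between the reactant and the product, each at its lowest located minimum, as the product side's energy less the reactant side's; throughout this class one molecule becomes another; a single level serves throughout, B3LYP-D3(BJ)/def2-SVP in the gas phase, for geometries and harmonic frequencies too; each species counts as an ideal gas at 1 atm, 298.15 K; what is called the entropy term is minus the temperature times the change of entropy: plus where entropy is lost, minus where it is gained. The correction of this step is +1.5 kcal/mol: its reaction energy is -19.3 kcal/mol in electronic energy and -17.8 kcal/mol in free energy. As many molecules come out as went in, so free motion is neither won nor lost to speak of: the entropy term alone comes to +1.5 kcal/mol. Over all 17,607 computed steps in which one molecule becomes another, whatever their class, none larger than 26 non-hydrogen atoms, +0.1 kcal/mol is the median correction, and from -1.6 kcal/mol to +3.1 kcal/mol lie four in five; without a class to go by, the rule by the count of molecules gives the estimate: the electronic reaction energy itself, with a margin of 3.0 kcal/mol. In this one class 99 steps are counted: median correction +1.4 kcal/mol, four fifths of them between +0.6 kcal/mol and +2.5 kcal/mol; the step told here stands inside that range. Knowing the class sharpens the estimate: add 1.4 kcal/mol to the electronic reaction energy of a further step to reach the one in free energy, margin 1.1 kcal/mol, that range's farthest reach from its median, which covers at least four in five of the counted steps; such a margin covers the correction alone and says nothing of how accurate either reaction energy is; a class whose margin is over half of its median (1.1 kcal/mol on 1.4 kcal/mol) settles the correction's sign in four cases of five and leaves its size between +0.6 kcal/mol and +2.5 kcal/mol: the sign carries over, the amount does not. Worked on this step, the rule by the count of molecules keeps -19.3 kcal/mol; the calculation has -17.8 kcal/mol; the two lie 1.5 kcal/mol apart, inside the count's margin of 3.0 kcal/mol. The class's rule, worked likewise: -19.3 kcal/mol plus 1.4 kcal/mol gives -17.9 kcal/mol, and that lies 0.1 kcal/mol from the computed -17.8 kcal/mol, inside the class's margin of 1.1 kcal/mol; on this step the class's rule is the closer of the two. For steps of this kind the more reliable ωB97M-V/def2-TZVP puts the electronic reaction energy about 7 kcal/mol lower than B3LYP-D3(BJ)/def2-SVP does, which would make it about -26 kcal/mol for this step.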